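Question: what does "the barrier" mean for the addition of `[N-]=[N+]=Nc1cccc([N+](=O)[O-])c1` to `C=CC(N)=O`, and how high is it in each way of counting?

Start with the structures as drawn. In `O=[N+]([O-])c1cccc([N:4]=[N+:5]=[N-:7])c1` the azide chain runs from N4 through N5 to N7. N4 is the nitrogen bonded to the benzene ring, and that ring carries a nitro group in the meta position. In `NC(=O)[CH:2]=[CH2:9]` the alkene carbon C2 bears the primary amide group, while C9 is an unsubstituted methylene end. The new bonds are N4-C2 and N7-C9, both of which form, and C2-C9 and N4-N5 each drop to a single bond. The product `NC(=O)[C@H]1CN=NN1c1cccc([N+](=O)[O-])c1` is a ring of five atoms.

The forecaster reasoned that the nitro group makes the azide electron-poor and that the amide does the same to the alkene. It thought that neither frontier-orbital pairing would then be especially favourable, so the barrier should lie somewhat above that of other aryl azides with acrylic partners. For the reaction energy the forecaster argued that trading pi bonds for two sigma bonds should release energy, and it expected the lost conjugation of alkene and amide to cost only a small part of that.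

Before any energy is quoted, the convention: the level is ωB97M-V/def2-TZVP//B3LYP-D3(BJ)/def2-SVP in the gas phase and the energies are given in electronic energy, unless something else is named; a barrier is counted from the separated molecules. For the saddle point the calculation finds a barrier of 15.6 kcal/mol in electronic energy above the separated molecules at ωB97M-V/def2-TZVP//B3LYP-D3(BJ)/def2-SVP in the gas phase. The blind forecast of 23.5 kcal/mol for the barrier in electronic energy above the separated molecules at ωB97M-V/def2-TZVP//B3LYP-D3(BJ)/def2-SVP in the gas phase came out 7.9 kcal/mol too high. The product side closes with a reaction energy in electronic energy between the separate, relaxed molecules of the two sides at ωB97M-V/def2-TZVP//B3LYP-D3(BJ)/def2-SVP in the gas phase that comes to -31.5 kcal/mol. On this energy balance, the blind forecast of -22.0 kcal/mol for the reaction energy in electronic energy between the separate, relaxed molecules of the two sides at ωB97M-V/def2-TZVP//B3LYP-D3(BJ)/def2-SVP in the gas phase came out 9.5 kcal/mol too high.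

Now the kind of energy, taken one term at a time. As to vibrations at rest, going from electronic energy to electronic energy with zero-point energy at B3LYP-D3(BJ)/def2-SVP in the gas phase raises the barrier, counted from the separated molecules, by 1.2 kcal/mol. With the thermal terms, going from electronic energy to enthalpy at B3LYP-D3(BJ)/def2-SVP in the gas phase moves the barrier, counted from the separated molecules, by 0.6 kcal/mol, which counts as about the same. The free energy of activation is the free-energy difference between the transition state and the chosen starting point, and it is the quantity that enters the rate constant. The saddle point has a barrier of 29.6 kcal/mol in free energy (harmonic, 1 atm) above the separated molecules at ωB97M-V/def2-TZVP//B3LYP-D3(BJ)/def2-SVP in the gas phase. With the soft vibrations treated differently and the standard state changed, the same saddle point stands at a barrier of 28.9 kcal/mol in free energy (low modes after Grimme, 1 M) above the separated molecules at ωB97M-V/def2-TZVP//B3LYP-D3(BJ)/def2-SVP in the gas phase.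

Finally the starting point of the count. The two partners can form a complex ahead of the saddle point, and counting from there gives a barrier of 23.4 kcal/mol in electronic energy above the complex of the two partners at ωB97M-V/def2-TZVP//B3LYP-D3(BJ)/def2-SVP in the gas phase. From that complex the calculation also has a barrier of 25.1 kcal/mol in free energy (low modes after Grimme, 1 M) above the complex of the two partners at ωB97M-V/def2-TZVP//B3LYP-D3(BJ)/def2-SVP in the gas phase.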